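Look at what sits on the reacting atoms in `C=C[C:6](C(=O)OC)=[N+:4]=[N-:1].CS[C:9]#[C:7]C>>C=C[C@@:6]1(C(=O)OC)[N:4]=[N:1][C:9](SC)=[C:7]1C`. The diazo compound `C=C[C:6](=[N+:4]=[N-:1])C(=O)OC` carries a vinyl group and a methyl ester on C6, and its end nitrogen is N1, joined to C6 through N4. The alkyne `C[C:7]#[C:9]SC` has a methyl group on C7 and a methylthio group on C9. Two bonds form, C6-C7 and N1-C9, and they close a ring of five atoms.

The one change is on C9. The alkyne `CC#CC(F)(F)F` has a trifluoromethyl group there in place of the methylthio group, and the diazo compound is untouched. The group being swapped stands directly on an atom that gains a bond.

The forecaster reasoned that C6 would be the nucleophilic end of the dipole and that N1 would be the weakly electrophilic end. The forecaster expected the trifluoromethyl group on C9 to make C7 electron-poor and a natural partner for C6. The forecaster thought that sulfur would donate into the triple bond and make C7 electron-rich, so that the new C6-C7 bond would be mismatched. The forecaster concluded that the trifluoromethyl alkyne would have the lower barrier by a clear margin.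

Energies are given in electronic energy at ωB97M-V/def2-TZVP//B3LYP-D3(BJ)/def2-SVP in the gas phase and a barrier is counted from the separated molecules, unless something else is named. The blind forecast that the trifluoromethyl member would have the lower barrier holds: the barrier in electronic energy above the separated molecules at ωB97M-V/def2-TZVP//B3LYP-D3(BJ)/def2-SVP in the gas phase for the trifluoromethyl member, 17.8 kcal/mol, is lower than that for the methylthio member, 19.5 kcal/mol. In the calculation, the barrier in electronic energy above the separated molecules at ωB97M-V/def2-TZVP//B3LYP-D3(BJ)/def2-SVP in the gas phase of the methylthio member lies 1.7 kcal/mol above that of the trifluoromethyl member. As for the size of that gap, the blind forecast of 4.0 kcal/mol for the gap by which the trifluoromethyl member would lie below the other, both barriers taken in electronic energy above the separated molecules at ωB97M-V/def2-TZVP//B3LYP-D3(BJ)/def2-SVP in the gas phase, came out 2.3 kcal/mol too large.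

Now to the transition state of each member. The group that was swapped stands on C9. The next bond to ask about is N1-C9, the new bond at that carbon. Here, N1-C9 at the transition state of the trifluoromethyl member, 2.12 Å, is shorter than that bond at the transition state of the methylthio member, 2.16 Å. At the other end of the alkyne, C6-C7 at the transition state of the trifluoromethyl member, 2.32 Å, is longer than that bond at the transition state of the methylthio member, 2.28 Å.

Those are plain distances, and the next question is how far the bonds have come. For that, bond orders are Wiberg bond orders in the IAO basis, at B3LYP-D3(BJ)/def2-SVP. Comparing the two members, the two members are about the same in the mean share of their change in bond order that the two forming bonds have made and the synchronicity, all at the transition state. Looking inside one member, at the transition state of the methylthio member, N1-C9 and C6-C7 are about equally far along. As for the place of the saddle point on the path, the transition state is early in both members.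

That leaves the end of the step, with the ring closed, where the reaction energy in electronic energy between the separate, relaxed molecules of the two sides at ωB97M-V/def2-TZVP//B3LYP-D3(BJ)/def2-SVP in the gas phase for the methylthio member, -43.0 kcal/mol, is higher than that for the trifluoromethyl member, -44.2 kcal/mol. One further pair of barriers closes the comparison: the barrier in electronic energy above the separated molecules at B3LYP-D3(BJ)/def2-SVP in the gas phase for the methylthio member, 15.1 kcal/mol, is higher than that for the trifluoromethyl member, 13.6 kcal/mol.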